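Note to self, the bonds at stake in `C/[C:2](O)=[C:6](/N)C[CH:3]=[O:1]>>C[C@:2]1(O)[O:1][C@@H:3]2C[C:6]21N`: C6-C3, C2-O1, C2-C6 and C3-O1. The steps classed with this one are steps that start from one molecule, taken from a public data set and computed anew; they share one pattern of bonds with it: a carbon-carbon bond forms, a carbon-oxygen bond forms, a carbon-carbon double bond becomes a single bond and a carbon-oxygen double bond becomes a single bond. Membership goes by the changing bonds and by which of them share an atom, not by what else the molecule bears; the largest member has 9 non-hydrogen atoms. The reactant is an open chain of five carbons with no ring in it. C2 carries a methyl group and a hydroxyl group and is double-bonded to C6. C6 carries an amino group and a methylene group. That methylene links C6 to C3, the aldehyde carbon, which holds one hydrogen and is double-bonded to O1. Both double bonds therefore sit in one chain, with a single methylene carbon between C6 and C3. C6-C3 forms, joining the two carbons on either side of that methylene. C2-O1 forms in the same step, joining the carbon with the hydroxyl group to the aldehyde oxygen. C2-C6 drops to a single bond, and C3-O1 drops to a single bond. The product is bicyclic: a new four-membered ring of C2, O1, C3 and C6, and a new three-membered ring of C3, C6 and the methylene carbon, with C3-C6 shared between them. C2 now bears two oxygens, O1 and the hydroxyl oxygen, and C3 bears O1 and C6 besides its hydrogen and the methylene carbon. C6 has four bonds to non-hydrogen atoms: the amino nitrogen, C2, C3 and the methylene carbon. On geometries from B3LYP-D3(BJ)/def2-SVP throughout: electronic energies in the gas phase, with barriers from the minimum at the reactant end of the path. This step's barrier reads 66.6 kcal/mol at B3LYP-D3(BJ)/def2-SVP and 64.1 kcal/mol at ωB97M-V/def2-TZVP, a move by -2.5 kcal/mol. Among the 118 steps of its class computed alike the median move is -2.7 kcal/mol; between -4.7 kcal/mol and -1.2 kcal/mol lie eight of ten: this step lies inside that span. For a next step of this class computed alike, add the class's median to its barrier at B3LYP-D3(BJ)/def2-SVP and allow 2.0 kcal/mol either way for the barrier at ωB97M-V/def2-TZVP: it held in eight of ten or more of these steps. With nothing added this step's barriers at B3LYP-D3(BJ)/def2-SVP and at ωB97M-V/def2-TZVP lie 2.5 kcal/mol apart; the sum with the median, 63.9 kcal/mol, is 0.2 kcal/mol off, within the allowance. This step is itself among the 118 steps counted.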